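The bonds to be made and broken, named by their atom labels, are read from `COC(=O)[C:6]#[N+:9][N-:8]C.COCC[C:2]#[CH:5]>>COCC[c:2]1[n:8](C)[n:9][c:6](C(=O)OC)[cH:5]1`. As drawn, from left to right, this step is a 1,3-dipolar cycloaddition of a nitrile imine to an alkyne.

Which bonds change as drawn? Two bonds form, C6-C5 and N8-C2, and none breaks. The triple bonds C6-N9 and C5-C2 of the reactants are ring bonds in the product.

What are the two molecules? In the nitrile imine `C[N-:8][N+:9]#[C:6]C(=O)OC`, C6 carries a methyl ester group and is triply bonded to N9, which has the formal positive charge. N8, bonded to N9, has the formal negative charge and carries a methyl group. The alkyne `[CH:5]#[C:2]CCOC` is terminal: C5 carries hydrogen, and C2 carries a methoxyethyl group.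

Which ends are paired? C6-C5 joins the ester-bearing carbon to the hydrogen-bearing alkyne carbon. N8-C2 joins the methyl-bearing nitrogen to the alkyne carbon with the methoxyethyl group.

What is made? The product `COCC[c:2]1[cH:5][c:6](C(=O)OC)[n:9][n:8]1C` is a pyrazole, a five-membered ring of C2, N8, N9, C6 and C5, with no formal charges.

One level serves throughout, B3LYP-D3(BJ)/def2-SVP, and the energies are electronic; a solvent model enters by single points alone, on the geometries optimised in the gas phase; the zero of every barrier is the separated molecules. This step's barrier is 2.0 kcal/mol in the gas phase and 3.7 kcal/mol in a conductor-like polarizable continuum model of toluene: the change of medium shifts the barrier by +1.7 kcal/mol. Across the 341 steps counted in this class, this change of medium moves the barrier by +1.2 kcal/mol in the median; +0.8 kcal/mol to +1.7 kcal/mol covers eight of ten steps; this step, itself counted, lies at the upper edge of that span. Turning to a further step of this class, its barrier in the gas phase plus 1.2 kcal/mol stands for the one in the conductor-like model of toluene, plus or minus 0.5 kcal/mol (so far does the span reach from its median); such a margin leaves the continuum model's own error aside. On the present step 2.0 kcal/mol plus 1.2 kcal/mol comes out at 3.2 kcal/mol; the barrier computed in the conductor-like model of toluene is 3.7 kcal/mol, and that leaves 0.5 kcal/mol, inside the margin; without the 1.2 kcal/mol of the rule the gap is 1.7 kcal/mol.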